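`CN(C)[C:1](=[CH2:3])[O:2][CH2:4]/[CH:9]=[CH:6]/C=O`

C3-C6 forms and O2-C4 breaks, and the drawing places both: `CN(C)[C:1](=[CH2:3])[O:2][CH2:4]/[CH:9]=[CH:6]/C=O>>CN(C)[C:1]([CH2:3][C@H:6](C=O)[CH:9]=[CH2:4])=[O:2]`. As drawn, from left to right, this step is a Claisen-type [3,3]-sigmatropic rearrangement of an allyl vinyl or allyl aryl ether, sulfide or amine. The reactant, `[CH2:3]=[C:1]([O:2][CH2:4]/[CH:9]=[CH:6]/C=O)N(C)C`, is an open chain. C1 carries three partners: the dimethylamino group, O2, and the methylene end C3, to which it is double-bonded. O2 links C1 to the methylene carbon C4, and C4 is joined to C9. C9 is double-bonded to C6, and C6 bears a formyl group. The new single bond C3-C6 forms between the methylene end on C1 and the formyl-bearing carbon. O2-C4 breaks, which parts the oxygen from C4. C1-O2 rises to a double bond and C3-C1 drops to a single bond, and C1 becomes the carbonyl carbon of a dimethylamide group. C4-C9 rises to a double bond and C9-C6 drops to a single bond, with C4 as the new methylene end. In the product, `[CH2:4]=[CH:9][C@@H:6](C=O)[CH2:3][C:1](=[O:2])N(C)C`, C6 carries hydrogen, the formyl group, C9 and C3, and it is drawn as a stereocentre of one configuration. The level is B3LYP-D3(BJ)/def2-SVP throughout, and the kind of energy is electronic; each barrier stands above the reactant at its lowest located minimum; nothing was optimised in a solvent model: the gas-phase geometries are kept, and the energy in such a model is computed on them as they are. This step's barrier is 20.6 kcal/mol in the gas phase and 20.7 kcal/mol in a conductor-like polarizable continuum model of toluene: the change of medium shifts the barrier by +0.1 kcal/mol. Across the 2,229 steps counted in this class, this change of medium moves the barrier by -0.6 kcal/mol in the median; -1.1 kcal/mol to -0.1 kcal/mol covers eight of ten steps; this step, itself counted, lies above that span. If a further step of this class is in question, the barrier in the conductor-like model of toluene is estimated as the one in the gas phase less 0.6 kcal/mol; that estimate has a margin of 0.5 kcal/mol, the span's greatest distance from the median; the margin is on the shift alone, not on how true the continuum model is; more than half of the median shift is margin here (0.5 kcal/mol of 0.6 kcal/mol): the direction carries to a further step, the size much less so. Worked through for this step, 20.6 kcal/mol less 0.6 kcal/mol equals 20.0 kcal/mol, beside 20.7 kcal/mol computed in the conductor-like model of toluene, a distance of 0.7 kcal/mol, outside the margin; had nothing been taken off, only 0.1 kcal/mol would lie between the two: this step is served better without the rule.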